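Here is the step, `C[C@@](Oc1ccccc1)([N@@H+:7]1[C@H](CO)[C@@H](O)[C@H](O[C@@H]2O[C@H](CO)[C@@H](O)[C@H](O)[C@@H]2O)[C@H]1CCO)[O-:8].[nH:6]1[c:9](=[O:10])cccc1>>C[C@@]([OH:8])(Oc1ccccc1)[N:7]1[C@@H]([C@H]([C@@H]([C@H]1CCO)O[C@H]1[C@H]([C@@H](O)[C@@H]([C@@H](CO)O1)O)O)O)CO.[n:6]1cccc[c:9]1[OH:10]`: how high is its barrier, and what does its transition state look like?

On first sight of the substrate, the forecaster thought that its two separated charges would be very poorly supported in the gas phase. It reasoned that the substrate would be a shallow minimum that would barely survive. It expected that shallow minimum to govern the height of the barrier. The forecaster pictured the pyridone giving H6 to O8 while O10 took H7 from N7. It expected the two hydrogens to stand at unequal stages at the saddle point. The forecaster expected H6 to be close to the alkoxide oxygen O8, with O8-H6 nearly formed. It reasoned that the carbonyl oxygen O10 would be a much weaker base than the alkoxide until the pyridone had lost H6. H7-O10 should therefore remain fairly long at the saddle point.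

Now look at the drawing with me. In the reactants, N7 bears H7 and a positive charge, and O8 bears a negative charge. Both atoms sit on one carbon, which also carries a methyl group and a phenoxy group. The pyridone carries H6 on N6 and has a double bond from C9 to O10. In the products, O8 carries the former H6, O10 carries the former H7, and neither N7 nor O8 bears a charge. Two bonds form, O8-H6 and H7-O10, and two break, N7-H7 and N6-H6.

As drawn, the step is a proton relay via 2-pyridone that turns a zwitterionic tetrahedral adduct into the neutral one.

Now to the calculation. The origin of both energies and geometries is a neural network potential named OrbMol v2. Gas-phase free energy (low modes after Grimme, 298 K, 1 atm) is meant, measured from the path's first minimum; at the reactant end the molecules form a single complex.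

For the height of the step, the computation finds a barrier of 2.1 kcal/mol; the blind guess of 2.0 kcal/mol for the barrier lies 0.1 kcal/mol under the calculated value. The balance of the step comes to a reaction energy of -0.4 kcal/mol, between the minima at either end, where the products stay together as one complex. A single arrangement and conformer of the partners was followed, and a lower one is not ruled out.

Your second question needs the geometry. The bond orders are Wiberg's, taken from GFN2-xTB. On the reactant side, the two nitrogens bear their hydrogens with N7-H7 of length 1.05 Å at the reactant end and an N6-H6 distance of 1.04 Å at the reactant end of the path. Now look at the transition state, where the same two atoms show N7-H7 at 1.21 Å in the transition state and an N6-H6 distance of 1.30 Å in the transition structure. N6-H6 at the transition state, 1.30 Å, is longer than N7-H7, 1.21 Å. The bond orders of that pair come out as a bond order of 0.52 for N7-H7 in the transition state and a bond order of 0.41 for N6-H6. The pyridone's carbon-oxygen bond shows a bond order of 1.32 for O10-C9. On the oxygen side of the relay, the same picture has a bond order of 0.46 for O8-H6 and a bond order of 0.36 for H7-O10.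

For comparison, the product side shows O8-H6 measuring 1.00 Å at the product end of the path and an H7-O10 distance of 1.00 Å in the path's last minimum. Back at the transition state, the optimised structure has an O8-H6 separation of 1.19 Å at the saddle point; the forecast of 1.15 Å for O8-H6 is 0.04 Å shorter than the calculated value. Its partner on the pyridone shows H7-O10 measuring 1.29 Å in the transition structure; the guess of 1.40 Å for H7-O10 is 0.11 Å longer than the calculated value. The potential approximates ωB97M-V in def2-TZVPD. A shift fitted to DFT on like steps lowered the energy of the saddle point by three tenths of a kcal/mol. A hydrogen bond that is not drawn joins a hydroxyl hydrogen of the substrate to O8 at all three points.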